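Start at the reactant end of the path, where every bond still stands as drawn in `CC#[N+][N-]C(=O)c1ccc(C(C)=O)cc1`. With labels on the atoms that react, the step reads `CC(=O)c1ccc([C:1]([N-:5][N+:4]#[C:9]C)=[O:2])cc1>>CC(=O)c1ccc(-[c:1]2[n:5][n:4][c:9](C)[o:2]2)cc1`. As drawn, from left to right, this step is a ring closure of an N-acyl nitrile imine to a 1,3,4-oxadiazole.

Take the reactant atom by atom. C1 is a carbonyl carbon, double-bonded to O2, and it has two other neighbours: a benzene ring and N5. N5 bears the formal negative charge and carries no group of its own; its only neighbours are C1 and N4. N4 bears the formal positive charge and is tied to N5 on one side and, by a triple bond, to C9 on the other. C9 carries a methyl group, and that methyl and N4 are its only neighbours. Read along the chain, the atoms run O2, C1, N5, N4, C9. The two ends of that chain are O2 and C9, and at this end of the path nothing joins them.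

Now the changes between the two drawn structures. C9-O2 forms, and it is the one new bond of the step: it joins the two ends of the chain, so a ring closes. C1-O2 drops to a single bond. N5-C1 rises to a double bond. C9-N4, drawn as a triple bond in the reactant, is drawn as a ring bond in the product. The step takes away no atom and brings in none.

The groups on the reacting carbons stay where they are. The benzene ring stays on C1, and it carries an acetyl group at the position opposite C1. The methyl group stays on C9. The product, `CC(=O)c1ccc(-c2nnc(C)o2)cc1`, has no formal charges. Its new ring has five members: two carbons, two nitrogens and one oxygen, with the benzene ring on one of those carbons and the methyl group on the other.

How far along the path does the saddle point of this ring closure lie, and where does this step stand among its like?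

Counted from the minimum at the reactant end of the path, the energies are electronic, at B3LYP-D3(BJ)/def2-SVP in the gas phase; how far a bond has come is measured by the share made of its change in Wiberg bond order from end to end of the path. 7.1 kcal/mol up to the saddle point, -31.6 kcal/mol from end to end of the path. The saddle point in numbers: C9-O2 2.31 Å (bond order 0.21). There the forming bond has come 16% of its way; in its class, 97 steps computed alike, the median is 16% and eight of ten lie between 15% and 17%: this step lies at that median. Cut in two at their median reaction energy, -31.8 kcal/mol, these steps stand so: the more downhill half has its saddle points at a median of 16%, the other half at 16%: within a point of each other: in this class the two halves do not part; this step is of the less downhill half. Three classes, computed alike and ordered by their median reaction energies, each with that median and, behind it, the median of how far the bonds have come at its saddle points: a retro-Diels-Alder loss of dinitrogen from the bicyclic adduct of an azine and an alkene, 214 steps: -35.3 kcal/mol, 39%; this step's class, 97 steps: -31.8 kcal/mol, 16%; a loss of dihydrogen from a cyclohexa-1,4-diene to an arene, 83 steps: -2.6 kcal/mol, 48%. In this step's class the bonds have come within one point of the class's median in eight of ten or more of the steps: so much to allow for on a next step of the class. With the geometries unchanged, a better level, ωB97M-V/def2-TZVP, gives this step a reaction energy of -39.7 kcal/mol. At ωB97M-V/def2-TZVP the median reaction energy for this step's class would be about -41 kcal/mol in place of -31.8 kcal/mol.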